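At the reactant end of the path lies `COC/[N:5]=[C:2](\C)[O:9][C:4](C)=O`. What can be read off it with certainty? N5 carries a methoxymethyl group and is double-bonded to C2. C2 also bears a methyl group and O9. O9 is joined by a single bond to C4, and C4 bears a methyl group and a doubly bonded oxygen of its own.

The other end of the path is `COC[N:5]([C:2](C)=[O:9])[C:4](C)=O`. Here N5 holds three single bonds: to the methoxymethyl carbon, to C2 and to C4. O9 is now doubly bonded to C2, and it has lost its link to C4.

Laying one drawing over the other gives the list of changes. N5-C4 forms. O9-C4 breaks. C2-O9 rises to a double bond. C2-N5 drops to a single bond. The group around C4 has therefore changed partner, from O9 to N5, while the methoxymethyl group and the methyl group on C2 stay where they are.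

The two drawings settle which atoms end up joined, and that is all they settle. A careful reader has to ask for the rest. How high is the barrier between the two ends? Where on the path does the transition state lie? Do N5-C4 and O9-C4 change together or one after the other? Does the path have one stage or several? And where does the energy stand at the product end?

Any figure needs a stated footing: barriers are counted from the minimum at the reactant end of the path; unless something else is named they are given in electronic energy, in the gas phase, at B3LYP-D3(BJ)/def2-SVP. As for the bonds, by bond order is meant the Wiberg bond order in the IAO basis, by charge the IAO charge.

The place to look is C4: what separates it from N5, and what bond order it keeps to O9. 1% into the stretch of the path in which the bonds change, the electronic energy at B3LYP-D3(BJ)/def2-SVP in the gas phase stands at 4.8 kcal/mol above the minimum at the reactant end of the path; N5-C4 is 2.33 Å long (bond order 0.06), O9-C4 is 1.45 Å long (0.84).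

Next to look at are the same two bonds at the top of the climb. 27% into that stretch the energy stands at 13.8 kcal/mol; N5-C4 is 1.92 Å long (bond order 0.41), O9-C4 is 1.74 Å long (0.50).

Is that point the transition state, and how is it placed? The transition state comes at 27% of the stretch of the path in which the bonds change, and judged by how far the bond changes have come, the transition state is central.

That brings up the height of the barrier. The calculation finds a barrier in electronic energy above the minimum at the reactant end of the path at B3LYP-D3(BJ)/def2-SVP in the gas phase that comes to 13.8 kcal/mol. Next to it stands a barrier in electronic energy above the minimum at the reactant end of the path at ωB97M-V/def2-TZVP//B3LYP-D3(BJ)/def2-SVP in the gas phase that comes to 15.8 kcal/mol.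

The sequence of the two bond changes comes next. O9-C4 reaches half of its change at 30% of the stretch of the path in which the bonds change, and N5-C4 reaches half of its change at 34% of that stretch.

How many stages does the path have, then? The path has a single stage.

One item on the list of questions remains open: the state of the atoms at the product end. 100% into the stretch of the path in which the bonds change, the electronic energy at B3LYP-D3(BJ)/def2-SVP in the gas phase stands at 16.3 kcal/mol below the minimum at the reactant end of the path; N5-C4 is 1.45 Å long (bond order 0.96), O9-C4 is 2.69 Å long (0.01).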